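`C[S:9][O:2][CH2:8][C:1]#[C:6]C(F)(F)C(F)(F)F`

The question: how high is the barrier of this step at each of three levels of theory, with the structures optimised at only one of them? The sulfur atom S9 carries a methyl group and is bonded to O2. O2 is bonded to the methylene carbon C8, and C8 is attached to C1, one end of the carbon-carbon triple bond. The other end of that triple bond, C6, carries the pentafluoroethyl group. The step as drawn is `C[S:9][O:2][CH2:8][C:1]#[C:6]C(F)(F)C(F)(F)F>>C[S@@:9](=[O:2])[C:6](C(F)(F)C(F)(F)F)=[C:1]=[CH2:8]`. As drawn, from left to right, this step is a [2,3]-sigmatropic rearrangement of a propargylic sulfenate to an allenyl sulfoxide. Reading the two sides against each other, C6-S9 forms and C8-O2 breaks. C1-C8 rises to a double bond, and O2-S9 rises to a double bond. In the product, S9 carries the methyl group, O2 and C6, while C6, C1 and C8 make up the allene with its methylene end at C8. At the saddle point the reacting atoms form a ring of five atoms: S9, O2, C8, C1 and C6.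

The saddle point and the minima on both sides were optimised at B3LYP-D3(BJ)/def2-SVP, and each other level is a single point on those structures. What height does the saddle point have at the geometry's own level, and what number does each other level give for it? What reaction energy belongs to each level? Unless the sentence names something else, read every energy as electronic energy at B3LYP-D3(BJ)/def2-SVP in the gas phase and every barrier as measured from the reactant at its lowest located minimum. The step from `CSOCC#CC(F)(F)C(F)(F)F` to the saddle point faces a barrier that comes to 17.7 kcal/mol above the reactant at its lowest located minimum, in electronic energy at B3LYP-D3(BJ)/def2-SVP in the gas phase. For the whole step to `C=C=C([S@@](C)=O)C(F)(F)C(F)(F)F`, the calculation finds a reaction energy that comes to 3.1 kcal/mol between the reactant and the product, each at its lowest located minimum, in electronic energy at B3LYP-D3(BJ)/def2-SVP in the gas phase.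

The second level differs from the geometry's own level in functional and in basis set. With M06-2X/6-311+G(d,p) as the single point, the step faces a barrier that comes to 20.2 kcal/mol above the reactant at its lowest located minimum, in electronic energy at M06-2X/6-311+G(d,p)//B3LYP-D3(BJ)/def2-SVP in the gas phase. Going from B3LYP-D3(BJ)/def2-SVP to M06-2X/6-311+G(d,p)//B3LYP-D3(BJ)/def2-SVP, in electronic energy in the gas phase, raises the barrier, counted from the reactant at its lowest located minimum, by 2.5 kcal/mol. The two minima then give a reaction energy that comes to 5.1 kcal/mol between the reactant and the product, each at its lowest located minimum, in electronic energy at M06-2X/6-311+G(d,p)//B3LYP-D3(BJ)/def2-SVP in the gas phase.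

The third level shares its basis set with the geometry's own level and differs in the functional. What does it give for the same saddle point? With PBE0-D3(BJ)/def2-SVP as the single point, the step faces a barrier that comes to 16.2 kcal/mol above the reactant at its lowest located minimum, in electronic energy at PBE0-D3(BJ)/def2-SVP//B3LYP-D3(BJ)/def2-SVP in the gas phase. Going from B3LYP-D3(BJ)/def2-SVP to PBE0-D3(BJ)/def2-SVP//B3LYP-D3(BJ)/def2-SVP, in electronic energy in the gas phase, lowers the barrier, counted from the reactant at its lowest located minimum, by 1.5 kcal/mol. The two minima then give a reaction energy that comes to 2.0 kcal/mol between the reactant and the product, each at its lowest located minimum, in electronic energy at PBE0-D3(BJ)/def2-SVP//B3LYP-D3(BJ)/def2-SVP in the gas phase. Outside that comparison, ωB97M-V/def2-TZVP, which benchmarks usually find more accurate, gives this step a barrier of 14.8 kcal/mol and a reaction energy of -5.6 kcal/mol on the same geometries. In electronic energy the step is therefore downhill, not uphill.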